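Seeing `[NH2-:8].C[S+:2](C)[CH2:5]c1ccc(F)cc1>>Fc1ccc([CH2:5][NH2:8])cc1.C[S:2]C`, the forecaster thought of a small and very strong nucleophile on nitrogen reaching for a benzylic carbon whose sulfur group should depart easily. The step drawn here, read from left to right, is a bimolecular nucleophilic substitution at an onium salt by an anion. In the labels of the drawing, partner A is `[NH2-:8]`, which bears N8, and partner B is `C[S+:2](C)[CH2:5]c1ccc(F)cc1`, which bears S2 and C5. Partner A is a bare anion, with two hydrogens on N8. Partner B carries the positive charge on S2, which bears two methyl groups and the methylene carbon C5, and the ring attached to C5 bears a fluorine in the para position. On the right-hand side stand an amine with N8 on C5 and a neutral sulfide with S2 between its two methyl groups. N8-C5 forms and C5-S2 breaks in the same step.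

The forecaster reasoned that the sulfur group would leave as a neutral, weakly basic sulfide, and that stretching the long, polarizable carbon-sulfur bond should cost little. The forecaster thought that the benzylic position should stabilize the transition state through the ring. The para fluorine was thought to change the picture only slightly. The forecaster concluded that these features should ease the climb from the separated ions. For the geometry, the forecaster expected C5-S2 to be stretched clearly beyond its resting length at the saddle point, since the sulfide should depart easily. The forecaster expected N8-C5 to be still long there, because a strong nucleophile and a good leaving group should bring the system to the saddle point before much bonding is complete. The forecaster reasoned that turning a bare anion into a neutral amine and a neutral sulfide should release a great deal of energy, and that the transition state should therefore lie on the reactant side. It should, in that reasoning, be early.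

The calculation starts from the separate partners, whose frontier orbitals place the HOMO of partner A at -4.5 eV at B3LYP-D3(BJ)/ma-def2-SVP (with p functions on hydrogen) opposite the LUMO of partner B at -1.3 eV at B3LYP-D3(BJ)/ma-def2-SVP (with p functions on hydrogen). The gap from the HOMO of partner B to the LUMO of partner A at B3LYP-D3(BJ)/ma-def2-SVP (with p functions on hydrogen), 8.4 eV, is larger than the gap from the HOMO of partner A to the LUMO of partner B at B3LYP-D3(BJ)/ma-def2-SVP (with p functions on hydrogen), 3.2 eV. Along the reaction coordinate, the path runs in one stage, and the saddle point has a single imaginary frequency of 394i cm-1. Of the stretching of the two forming and breaking bonds in the imaginary mode, N8-C5 makes up 58%.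

The energies come next, and the level is ωB97M-V/def2-TZVP//B3LYP-D3(BJ)/ma-def2-SVP (with p functions on hydrogen) in a conductor-like polarizable continuum model of acetonitrile, the energies are given in enthalpy and a barrier is counted from the separated molecules, unless something else is named; the geometries were optimised in that medium too. Between the two sides of the drawn equation stands a -62.6 kcal/mol reaction energy in enthalpy between the separate, relaxed molecules of the two sides at ωB97M-V/def2-TZVP//B3LYP-D3(BJ)/ma-def2-SVP (with p functions on hydrogen) in a conductor-like polarizable continuum model of acetonitrile. The climb to the saddle point comes out as a barrier of 5.1 kcal/mol in enthalpy above the separated molecules at ωB97M-V/def2-TZVP//B3LYP-D3(BJ)/ma-def2-SVP (with p functions on hydrogen) in a conductor-like polarizable continuum model of acetonitrile. The blind forecast of 8.0 kcal/mol for the barrier in enthalpy above the separated molecules at ωB97M-V/def2-TZVP//B3LYP-D3(BJ)/ma-def2-SVP (with p functions on hydrogen) in a conductor-like polarizable continuum model of acetonitrile proved 2.9 kcal/mol too high.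

Now the geometry, beginning with the bond to sulfur. The path opens with a C5-S2 distance of 1.85 Å at the reactant end of the path, and the optimised saddle point has a C5-S2 distance of 2.13 Å at the transition state. The forecast of 2.30 Å for C5-S2 proved 0.17 Å too long. On the nitrogen side, the path closes with an N8-C5 distance of 1.47 Å at the product end of the path, and the saddle point has an N8-C5 distance of 2.58 Å at the transition state. The forecast of 2.10 Å for N8-C5 proved 0.48 Å too short.

There remains the look of the transition state, for which lengths give way to bond orders. Here by bond order is meant the Wiberg bond order in the IAO basis, by charge the IAO charge, at B3LYP-D3(BJ)/ma-def2-SVP (with p functions on hydrogen). The computed structure carries a bond order of 0.24 for N8-C5 at the transition state and a bond order of 0.61 for C5-S2. N8-C5 stands at 23% of its change in bond order, and C5-S2 stands at 34% of its change in bond order. On average the two forming and breaking bonds stand at 29% of their change in bond order, with a synchronicity of 0.81 at the transition state. The blind forecast that the transition state would be early holds: the transition state is early.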